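At the reactant end of the path no bond has started to change: I have one molecule in hand, and the whole change reads `O=[N+]([O-])c1ccc(-c2ccc(-[c:7]3[o:8][c:2](=O)[s:1][n:5]3)s2)cc1>>O=[C:2]=[O:8].O=[N+]([O-])c1ccc(-c2ccc([C:7]#[N+:5][S-:1])s2)cc1`. As drawn, from left to right, this step is a loss of carbon dioxide from a 1,3,4-oxathiazol-2-one to a nitrile sulfide.

I start with the reactant as drawn. It holds a five-membered ring with a carbonyl group on it, and a chain of two further rings hangs off that ring. Going round from the carbon that carries the chain, the ring atoms run C7, O8, C2, S1, N5, and N5 is joined back to C7. C2 is the carbonyl carbon, with O8 on one side and S1 on the other. S1 has two neighbours in the drawing, C2 and N5. Neither C2 nor C7 carries a hydrogen.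

The chain on C7 starts with a thiophene, attached through a carbon next to the thiophene sulfur. That sulfur is a different atom from S1 and has no part in the change. The other carbon next to the thiophene sulfur carries a benzene ring, and the nitro group sits on that benzene ring opposite the thiophene. The chain comes through the drawing unaltered and stays on C7.

Now the right-hand side. Carbon dioxide holds C2, O8 and the old carbonyl oxygen. The other product holds C7, N5 and S1 in a line of three atoms, with the chain still on C7, a formal plus charge on N5 and a formal minus charge on S1. N5 and S1 stay joined.

Two bonds break, C7-O8 and S1-C2, and both lie in the ring. They stand on either side of C2-O8, so cutting both lets C2 and O8 come away with the carbonyl oxygen. C2-O8 rises to a double bond, which gives the carbon dioxide. C7-N5 ends as the triple bond of the nitrile sulfide. No bond forms between atoms that were apart in the reactant.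

How far a bond has come means the share that it has made of its change in Wiberg bond order between the path's two ends; energies are electronic, at B3LYP-D3(BJ)/def2-SVP, in the gas phase, counted from the minimum at the reactant end of the path. 34.5 kcal/mol up to the saddle point, +7.7 kcal/mol from end to end of the path. At the saddle point C7-O8 measures 2.03 Å (bond order 0.28) and S1-C2 measures 2.21 Å (bond order 0.51). The 201 steps of its class, computed alike, have a median of 62% for how far the two breaking bonds have come at the saddle point, and eight of ten lie between 61% and 63%; here it is 62% on the mean: this step lies at that median. Halved at the median of their reaction energies, +8.4 kcal/mol, these steps show a median of 62% at the saddle points of the less uphill half and of 62% in the other half: within a point of each other: in this class the two halves do not part; this step is of the less uphill half. Its class beside two others computed alike, in the order of their median reaction energies; each gives that median and the median of how far the bonds have come at the saddle points: a 1,3-dipolar cycloaddition of a nitrile oxide to a thiocarbonyl group, 64 steps: -35.4 kcal/mol, 23%; a propargyl Claisen-type [3,3]-sigmatropic rearrangement to an allene, 190 steps: -24.2 kcal/mol, 38%; this step's class, 201 steps: +8.4 kcal/mol, 62%. Of every 100 steps of this step's class 100 have the bond in C7-O8's place further along at the saddle point, 0 the one in S1-C2's place, and in 0 the two are level or no call can be made; in this step C7-O8 is the further along. On a next step of this step's class allow for one point to either side of the class's median: eight of ten or more of its steps lie within that. With the geometries unchanged, a better level, ωB97M-V/def2-TZVP, gives this step a barrier of 42.9 kcal/mol and a reaction energy of +18.3 kcal/mol. At ωB97M-V/def2-TZVP the median reaction energy for this step's class would be about +17 kcal/mol in place of +8.4 kcal/mol. At ωB97M-V/def2-TZVP the median reaction energy for the 1,3-dipolar cycloaddition of a nitrile oxide to a thiocarbonyl group would be about -45 kcal/mol in place of -35.4 kcal/mol.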